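The ethyl member: `CC/[C:7]([CH:3]=[CH2:4])=[CH:6]/[CH:5]=[CH:10]\[CH3:8]>>CC[C:7](=[CH:3]/[CH3:4])/[CH:6]=[CH:5]\[CH:10]=[CH2:8]`

The tert-butoxy member: `CC(C)(C)O/[C:7]([CH:3]=[CH2:4])=[CH:6]/[CH:5]=[CH:10]\[CH3:8]>>CC(C)(C)O[C:7](=[CH:3]/[CH3:4])/[CH:6]=[CH:5]\[CH:10]=[CH2:8]`

The two reactions shown share their class: either one, taken from left to right as drawn, is a [1,7]-sigmatropic hydrogen shift.

The single change between the two structures is the group on C7: an ethyl group in the ethyl member, and in the tert-butoxy member a tert-butoxy group, joined to C7 through its oxygen. On the left-hand side of each reaction stands an open chain of seven carbon atoms, in the sequence C4, C3, C7, C6, C5, C10, C8, with double bonds at C3-C4, C6-C7 and C5-C10. There C4 is a methylene end, and C8 is a methyl end that carries H8. On the right-hand side stands an isomer on the same chain, with C4 as the methyl end, carrying H8, and C8 as the methylene end. In both members the H8-C4 bond forms and the H8-C8 bond breaks. C8-C10 rises to a double bond, as do C5-C6 and C7-C3. C10-C5 drops to a single bond, as do C6-C7 and C3-C4. The changed group stands on C7 on both sides: on an atom whose bonds to C3 and C6 change, two bonds from C4 and four bonds from C8.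

Lower means more negative or less positive, and a lower member is named only where the two differ by more than 1.0 kcal/mol; only the medium changes; the reaction energies stay electronic and at B3LYP-D3(BJ)/def2-SVP; right-hand side less left-hand side, taken between the reactant and the product, each at its lowest located minimum: that is either member's reaction energy; the same structures, those optimised in the gas phase, are used in both media.

Taken in the gas phase, the reaction energy is 2.6 kcal/mol in the ethyl member's case and 0.9 kcal/mol in the tert-butoxy member's, so that the tert-butoxy member lies 1.7 kcal/mol lower.

The ethyl member has a reaction energy of 2.9 kcal/mol in a conductor-like polarizable continuum model of toluene, the tert-butoxy member one of 1.2 kcal/mol: a difference of 1.7 kcal/mol, and the tert-butoxy member lies lower.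

Subtracting the ethyl member's reaction energy from the tert-butoxy member's gives the energy of a formal exchange: the tert-butoxy member's reaction forwards, the ethyl member's backwards.

As the medium changes, the ethyl member's reaction energy shifts by +0.3 kcal/mol, the tert-butoxy member's by +0.3 kcal/mol: the difference stays at -1.7 kcal/mol, the same to the tenth.

Within the class (140 counted pairs from 63 reactions), by size, reaction energies shift by 0.1 kcal/mol in the median and differences change by 0.1 kcal/mol; eight in ten differences change by no more than 0.3 kcal/mol; a lower member is named in the gas phase in 90 pairs; in the conductor-like model of toluene that member stays lower in 88, gives way in none, and the call is too close in 2; that count includes this pair.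

For a pair of the class that was not counted, the difference in the gas phase serves as the estimate in the conductor-like model of toluene, to within 0.3 kcal/mol eight times out of ten; of the 90 ranked pairs the ranking survives in 88; for a single reaction energy the median shift, 0.1 kcal/mol, is not above the 0.1 kcal/mol by which a difference changes; agreement between the two settings is counted; the accuracy of the continuum model is a separate matter.

The rule holds exactly here: the difference is the same to the tenth at both settings; and the tert-butoxy member keeps the lower reaction energy from the gas phase to the conductor-like model of toluene.

How often such an estimate holds was counted on some computed cases of the class; for further cases it may hold less often.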